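On seeing `C[C@H:4](C1CCC1)[OH:9].C/[CH:5]=[N:8]/C>>C[C:4](C1CCC1)=[O:9].C[CH2:5][NH:8]C`, the forecaster reasoned that with no metal or acid at hand the two hydrogens would have to move more or less together. The step drawn here, read from left to right, is an uncatalysed transfer of two hydrogens from an alcohol to an imine. Partner A is `C[C@@H:4]([OH:9])C1CCC1`, which bears H4, C4, H9 and O9, and partner B is `C/[CH:5]=[N:8]/C`, which bears C5 and N8.

C4 of partner A carries a methyl group and a cyclobutyl ring besides H4 and the hydroxyl group made of O9 and H9. C5 of partner B carries a methyl group and a double bond to N8, and N8 carries a methyl group of its own. As drawn, H4-C5 and H9-N8 form while H4-C4 and O9-H9 break. C4-O9 rises to a double bond and C5-N8 drops to a single bond. H4 and H9 both start on partner A and both end on partner B. The cyclobutyl ring is untouched by these changes.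

The forecaster reasoned that the barrier would be the cost of breaking a carbon-hydrogen bond and an oxygen-hydrogen bond at the same time. The forecaster pictured the carbon-oxygen bond gaining double-bond character in that same motion. The forecaster expected the cost of turning the alcohol into a ketone to be roughly repaid by the gain from turning the imine into an amine. From this the forecaster judged what height an uncatalysed cyclic transfer close to thermoneutral should reach in the gas phase. The forecaster expected proton motion between heteroatoms to be easier, so H9-N8 should be fairly short at the transition state while H4-C5 should still be stretched. Near thermoneutrality and synchronous motion should place the transition state in the middle of the path.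

The optimised structures come next, beginning with the hydrogen on carbon. For H4 the computed path has an H4-C4 distance of 1.11 Å at the reactant end of the path and an H4-C4 distance of 1.28 Å at the transition state. On the side of C5 the optimised structures have an H4-C5 distance of 1.12 Å at the product end of the path and an H4-C5 distance of 1.52 Å at the transition state. The forecast of 1.40 Å for H4-C5 was 0.12 Å too short.

The hydrogen on oxygen is the next question. For H9 the computed path has an O9-H9 distance of 0.98 Å at the reactant end of the path and an O9-H9 distance of 1.37 Å at the transition state. On the side of N8 the optimised structures have an H9-N8 distance of 1.02 Å at the product end of the path and an H9-N8 distance of 1.15 Å at the transition state. The forecast of 1.20 Å for H9-N8 was 0.05 Å too long, which counts as a hit.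

How far has each bond travelled at the transition state? The charges are IAO charges and the bond orders are of Wiberg's kind, in the IAO basis, at B3LYP-D3(BJ)/def2-SVP. The two bonds to the incoming hydrogens show a bond order of 0.33 for H4-C5 at the transition state and a bond order of 0.60 for H9-N8. The two bonds to the departing hydrogens show a bond order of 0.58 for H4-C4 and a bond order of 0.29 for O9-H9. The bonds between the heavy atoms show a bond order of 1.27 for C4-O9 and a bond order of 1.40 for C5-N8. H4-C5 stands at 36% of its change in bond order, and H4-C4 stands at 38% of its change in bond order. H9-N8 stands at 62% of its change in bond order, and O9-H9 stands at 63% of its change in bond order. H9 is ahead of H4, as the forecaster expected, but the two transfers are less synchronous than forecast. On average the four forming and breaking bonds stand at 50% of their change in bond order. The blind forecast that the transition state would be central holds: this is a central transition state. The path has a single stage.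

What of the charges on the two travelling hydrogens? The calculation assigns H4 with a charge of 0.09 e at the reactant end of the path and H4 with a charge of 0.06 e at the transition state. The second hydrogen appears as H9 with a charge of 0.32 e at the reactant end of the path and H9 with a charge of 0.27 e at the transition state.

Next comes the motion across the saddle point itself. It belongs to a single imaginary frequency of 1035i cm-1. O9-H9 makes up 35% of the stretching of the four forming and breaking bonds in the imaginary mode, and H4-C5 makes up 25% of the stretching of the four forming and breaking bonds in the imaginary mode. H4-C4 makes up 22% of the stretching of the four forming and breaking bonds in the imaginary mode, and H9-N8 makes up 18% of the stretching of the four forming and breaking bonds in the imaginary mode.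

Now the energies. Barriers are counted from the complex of the two partners; unless something else is named they are given in enthalpy, in the gas phase, at PBE0-D3(BJ)/def2-SVP//B3LYP-D3(BJ)/def2-SVP. What does it cost to bring the two partners to this geometry? The electronic distortion energy of partner B at B3LYP-D3(BJ)/def2-SVP in the gas phase, 10.2 kcal/mol, is smaller than that of partner A, 62.0 kcal/mol. Against this stands an electronic interaction energy of -53.8 kcal/mol between the two distorted partners at the transition state at B3LYP-D3(BJ)/def2-SVP in the gas phase. The overall balance of the step is a reaction energy in enthalpy between the minima at the two ends of the path at PBE0-D3(BJ)/def2-SVP//B3LYP-D3(BJ)/def2-SVP in the gas phase that comes to -3.5 kcal/mol. At this level, and between these minima, the step is more exothermic than the forecaster's guess of near thermoneutrality.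

How high is the climb? Two barriers complete the account. The first is a barrier in electronic energy above the separated molecules at B3LYP-D3(BJ)/def2-SVP in the gas phase that comes to 18.5 kcal/mol. The second is a barrier in enthalpy above the complex of the two partners at PBE0-D3(BJ)/def2-SVP//B3LYP-D3(BJ)/def2-SVP in the gas phase that comes to 24.9 kcal/mol. The blind forecast of 35.0 kcal/mol for the barrier in enthalpy above the complex of the two partners at PBE0-D3(BJ)/def2-SVP//B3LYP-D3(BJ)/def2-SVP in the gas phase was 10.1 kcal/mol too high. On the same geometries the more reliable ωB97M-V/def2-TZVP gives this step an electronic barrier of 28.7 kcal/mol above the separated molecules.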